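The question: which bonds does the step below make and lose, between which atoms, and how does this step stand within its class?

In the alkene `CC[C:8](C(=O)OC)=[CH2:5]`, C8 carries an ethyl group and a methyl ester group, and its double-bond partner C5 is a methylene end with two hydrogens. In the other reactant, `[N-:7]=[N+:3]=[O:9]`, N7 is a terminal nitrogen with a formal negative charge, N3 is the nitrogen between N7 and O9 with a formal positive charge, and O9 is a terminal oxygen double-bonded to N3. The product is `CC[C@@:8]1(C(=O)OC)[N:7]=[N:3][O:9][CH2:5]1`, a neutral ring of five atoms, with C8, N7, N3, O9 and C5 in that order around it. As drawn, from left to right, this step is a 1,3-dipolar cycloaddition of nitrous oxide to an alkene.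

Two bonds form: O9-C5, between the oxygen and the methylene carbon, and N7-C8, between the terminal nitrogen and the alkene carbon with the two substituents. C5-C8 drops to a single bond. O9-N3 drops to a single bond as well. The formal charges on N7 and N3 are gone from the product as drawn. The drawing gives C8 a defined configuration, with the ethyl group, the ester group, N7 and C5 as its four substituents.

One set of geometries, optimised at B3LYP-D3(BJ)/def2-SVP, serves both levels; electronic energies in the gas phase are used throughout; reaction energies are differences between the separate, relaxed molecules of the two sides. This step's reaction energy reads -6.4 kcal/mol at M06-2X/def2-TZVP and -8.8 kcal/mol at ωB97M-V/def2-TZVP; that is a shift of -2.4 kcal/mol. Within the class, over 152 counted steps, shifts run from -3.0 kcal/mol to -1.8 kcal/mol in eight cases of ten, with a median of -2.5 kcal/mol; this step is among those counted and lies inside that span. For a further step in this class, take 2.5 kcal/mol off its reaction energy at M06-2X/def2-TZVP to estimate the one at ωB97M-V/def2-TZVP, allowing 0.7 kcal/mol (how far that span reaches from its median); that margin is on the change of level alone. This step by the rule: -6.4 kcal/mol less 2.5 kcal/mol comes to -8.9 kcal/mol; at ωB97M-V/def2-TZVP the calculation gives -8.8 kcal/mol, a gap of 0.1 kcal/mol, inside the margin.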